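What has to be known at the outset? Start with the drawn structures. The diene `C[C:9](=[CH2:8])/[CH:6]=[CH:1]/Cl` carries chlorine on its end carbon C1 and a methyl group on the inner carbon C9, and C8 is a methylene end. Its partner `O=C[CH:3]=[CH2:4]` has the aldehyde group on C3, and C4 is a methylene end as well.

Which bonds can form? Two new bonds close a ring of six atoms, and the ends can pair in two ways. In paths 3 and 4, C8-C3 forms and C1-C4 forms. In paths 1 and 2, C8-C4 forms and C1-C3 forms. Path 3 is `C[C:9](=[CH2:8])/[CH:6]=[CH:1]/Cl.O=C[CH:3]=[CH2:4]>>C[C:9]1=[CH:6][C@@H:1](Cl)[CH2:4][C@@H:3](C=O)[CH2:8]1`, and path 1 is `C[C:9](=[CH2:8])/[CH:6]=[CH:1]/Cl.O=C[CH:3]=[CH2:4]>>C[C:9]1=[CH:6][C@@H:1](Cl)[C@@H:3](C=O)[CH2:4][CH2:8]1`. Each pairing also comes in two shapes: the transition states of paths 3 and 1 are endo, those of paths 4 and 2 are exo, and in all four the aldehyde carbonyl group is s-cis to the reacting C3-C4 double bond. Paths 4 and 2 have the opposite drawn configuration at C1 and give `CC1=C[C@H](Cl)C[C@@H](C=O)C1` and `CC1=C[C@H](Cl)[C@@H](C=O)CC1`.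

What would the structures alone lead one to expect? The forecaster reasoned that chlorine and methyl would both push electron density toward C8, and that C8 would be the more nucleophilic end. It expected the electrophilic site of the partner to be C4, the carbon remote from the carbonyl. The best match should join C8 to C4 and C1 to C3, and paths 3 and 4 should lie higher. The forecaster thought that the endo shape would stabilise the transition state through overlap of the carbonyl with the diene. It judged that the mismatched pairing would outweigh the endo-exo difference. The forecaster expected that path 1 would be lowest, path 2 next, path 3 third and path 4 highest.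

Barriers are counted from the separated molecules; unless something else is named they are given in electronic energy, in the gas phase, at ωB97M-V/def2-TZVP//B3LYP-D3(BJ)/def2-SVP. The blind forecast that the barriers would rise in the order path 1, path 2, path 3 and path 4 holds as far as the calculation tells them apart: in rising order of the barrier in electronic energy above the separated molecules at ωB97M-V/def2-TZVP//B3LYP-D3(BJ)/def2-SVP in the gas phase: path 1, 15.6 kcal/mol; path 2, 17.4 kcal/mol, and path 3, 17.4 kcal/mol, about the same; path 4, 19.0 kcal/mol.

Now the two endo paths. The barrier in electronic energy above the separated molecules at ωB97M-V/def2-TZVP//B3LYP-D3(BJ)/def2-SVP in the gas phase of path 3 lies 1.8 kcal/mol above that of path 1. On this comparison, path 1 is favoured over path 3, of the paths computed. Over all four paths, the calculation gives a range of 3.4 kcal/mol between the lowest and the highest value of the barrier in electronic energy above the separated molecules at ωB97M-V/def2-TZVP//B3LYP-D3(BJ)/def2-SVP in the gas phase in the series.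

What do these transition states look like? Any claim about them needs its convention: charges are IAO charges and bond orders are Wiberg bond orders in the IAO basis, at B3LYP-D3(BJ)/def2-SVP. The transition state is early in all four paths.

Have the two new bonds come equally far? The optimised structure of path 3 has C8-C3 at 2.45 Å and C1-C4 at 2.09 Å at the transition state of path 3, and C1-C4 is further along than C8-C3 at the transition state of path 3. On path 1, C8-C4 at the transition state of path 1, 2.04 Å, is shorter than C1-C3, 2.64 Å, and at the transition state of path 1, C8-C4 is further along than C1-C3. Turning to path 4, C8-C3 at the transition state of path 4, 2.44 Å, is longer than C1-C4, 2.09 Å, and at the transition state of path 4, C1-C4 is further along than C8-C3. For path 2 the calculation has C8-C4 at 2.04 Å and C1-C3 at 2.60 Å at the transition state of path 2, and at the transition state of path 2, C1-C3 is less advanced than C8-C4.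

What of the carbon that bears chlorine on the two endo paths? The computed charges are -0.11 e on C1 at the transition state of path 3 and -0.13 e on C1 at the transition state of path 1.

And the products? In rising order of the reaction energy in electronic energy between the separate, relaxed molecules of the two sides at ωB97M-V/def2-TZVP//B3LYP-D3(BJ)/def2-SVP in the gas phase: path 4, -48.2 kcal/mol; path 1, -47.0 kcal/mol, and path 2, -46.9 kcal/mol, and path 3, -46.9 kcal/mol, about the same.

One question remains for a sceptic: how much of all this depends on the method behind the energies? Path 3 shows a 9.7 kcal/mol barrier in electronic energy above the separated molecules at B3LYP-D3(BJ)/def2-SVP in the gas phase on path 3. Path 1 shows a 7.4 kcal/mol barrier in electronic energy above the separated molecules at B3LYP-D3(BJ)/def2-SVP in the gas phase on path 1. Path 4 shows an 11.7 kcal/mol barrier in electronic energy above the separated molecules at B3LYP-D3(BJ)/def2-SVP in the gas phase on path 4. Path 2 shows a 9.4 kcal/mol barrier in electronic energy above the separated molecules at B3LYP-D3(BJ)/def2-SVP in the gas phase on path 2.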